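Start with the groups around the reacting atoms in this drawing: `C[N+:1]([C-:4](c1cccc([N+](=O)[O-])c1)[CH:5]=[CH2:9])=[CH2:3]>>C[N:1]1[C:4](c2cccc([N+](=O)[O-])c2)=[CH:5][CH2:9][CH2:3]1`. The step drawn here, read from left to right, is a 1,5-electrocyclisation of a C-vinyl azomethine ylide.

On the left-hand side, N1 carries a methyl group, a double bond to the methylene carbon C3 and a single bond to C4, and it bears a formal positive charge. C4 bears the formal negative charge. Its other two partners are a phenyl ring, whose nitro group stands meta to C4, and a vinyl group made up of C5 and C9. C5 carries one hydrogen, and the end carbon C9 carries two, as does C3. Apart from the phenyl ring, this molecule holds no ring.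

The right-hand molecule holds a second ring, a five-membered one with one nitrogen in it. The new bond is C3-C9, which joins the two methylene ends and closes that ring. N1-C3 drops to a single bond, C5-C9 drops to a single bond, and C4-C5 rises to a double bond. No pair of atoms bonded on the left comes apart on the right. The formal charges on N1 and C4 are gone. In the product, C4 is a ring carbon with no hydrogen: it holds the phenyl ring and is bonded to N1 and C5. C3 and C9 are neighbouring ring methylene carbons, and C5 is the ring's one alkene carbon with a hydrogen.

Each reaction energy is taken between the reactant and the product, each at its lowest located minimum; the geometries come from B3LYP-D3(BJ)/def2-SVP and stay the same at both levels; electronic energies in the gas phase are used throughout. For this step the calculation gives a reaction energy of -37.5 kcal/mol at B3LYP-D3(BJ)/def2-SVP and of -45.6 kcal/mol at ωB97M-V/def2-TZVP; that is a shift of -8.1 kcal/mol. For this class (124 counted steps), the median shift is -6.4 kcal/mol, with eight of ten between -8.1 kcal/mol and -3.9 kcal/mol; among those counted, this step lies at the lower end of that span. Given a further step of the class, take 6.4 kcal/mol off the value at B3LYP-D3(BJ)/def2-SVP, and the result estimates that step's reaction energy at ωB97M-V/def2-TZVP, usually to within 2.5 kcal/mol (how far that span reaches from its median); that margin is on the change of level alone. Applied to this step, the rule turns -37.5 kcal/mol into -43.9 kcal/mol (less 6.4 kcal/mol); the value computed at ωB97M-V/def2-TZVP is -45.6 kcal/mol; the two values lie 1.7 kcal/mol apart, inside the margin.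

How often such an estimate holds was counted on some computed cases of the class; for further cases it may hold less often.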